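Bonds to make and break in `C[C:4]#[N+:5][O-:1].COc1ccc(C[C:2]#[CH:9])cc1>>COc1ccc(C[c:2]2[o:1][n:5][c:4](C)[cH:9]2)cc1`: C4-C9 and O1-C2 form, and the break column stays empty, with O1 and C4 each keeping N5 and C2 keeping C9. The step drawn here, read from left to right, is a 1,3-dipolar cycloaddition of a nitrile oxide to an alkyne.

The left-hand molecule, `C[C:4]#[N+:5][O-:1]`, is acetonitrile oxide. Its reacting part is a chain of three atoms, C4, N5 and O1, with a triple bond C4-N5, a formal plus charge on N5 and a formal minus charge on O1. C4 carries a methyl group as its one substituent, and O1 is terminal and bears nothing else.

The partner, `COc1ccc(C[C:2]#[CH:9])cc1`, is a terminal alkyne, with C2 and C9 joined by a triple bond. C9 bears one hydrogen. C2 bears a methylene group, and that methylene links to a benzene ring with a methoxy group para to it. The methylene, the benzene ring and the methoxy group stand outside the list of changing bonds.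

The pairing as drawn is fixed by the labels. C4-C9 joins the methyl-bearing carbon of the nitrile oxide to the hydrogen-bearing end of the alkyne. O1-C2 joins the terminal oxygen to the alkyne carbon that carries the methylene.

The product, `COc1ccc(C[c:2]2[o:1][n:5][c:4](C)[cH:9]2)cc1`, is an isoxazole: a new five-membered ring closed by those two new bonds, with both formal charges gone as drawn. C4-N5 and C9-C2, triple bonds on the left, are ring bonds on the right, and C2 now bears O1 and the methylene.

On geometries from B3LYP-D3(BJ)/def2-SVP throughout: electronic energies in the gas phase, with barriers from the separated molecules. Between B3LYP-D3(BJ)/def2-SVP and B3LYP-D3(BJ)/def2-TZVP this step's barrier moves by +1.9 kcal/mol: from 10.6 kcal/mol to 12.5 kcal/mol. For that change the class's median is +2.8 kcal/mol over 117 steps computed alike; eight of ten lie between +2.1 kcal/mol and +3.7 kcal/mol; this step lies under the lower end of that span. For a next step of this class computed alike: add the class's median to the barrier at B3LYP-D3(BJ)/def2-SVP and allow for 0.9 kcal/mol: in eight of ten or more of these steps the sum lay that near the barrier at B3LYP-D3(BJ)/def2-TZVP. On this step itself 10.6 kcal/mol with the median added gives 13.4 kcal/mol, 0.9 kcal/mol from the 12.5 kcal/mol at B3LYP-D3(BJ)/def2-TZVP: within that allowance; that allowance is the span's longer side: a step can lie beyond the nearer end of the span and within the allowance; without the median added the miss is 1.9 kcal/mol; this step is one of the 117 steps counted.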